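In `O=[S@@:2]1[O:7][CH2:1][CH:8]=[CH:4][C@H:9]1C1CC1>>O=[S:2]=[O:7].C1CC1/[CH:9]=[CH:4]/[CH:8]=[CH2:1]` a cyclopropyl group sits on C9, and that carbon also carries one hydrogen and is bonded to S2. S2 carries a doubly bonded oxygen that has no label, and it is bonded to O7 as well. C1, next to O7, is a methylene carbon with two hydrogens and no substituent. C8 and C4 each carry one hydrogen and are joined by the double bond of the ring, so C4 stands next to the carbon with the cyclopropyl group and C8 next to the methylene carbon.

What does the ring consist of, read atom by atom? Starting at S2, it runs through O7, C1, C8, C4 and C9 and back to S2: six ring atoms, of which one is sulfur, one is oxygen and four are carbon. S2 and C9 are both drawn as stereocentres.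

As drawn, from left to right, this step is a retro-hetero-Diels-Alder loss of sulfur dioxide from a sultine to a diene.

Which bonds break? There are two, C9-S2 and C1-O7, and both belong to the same step. C9-S2 joins sulfur to the carbon with the cyclopropyl group, and C1-O7 joins the ring oxygen to the methylene carbon. C9 and C1 are the two ends of the carbon chain C9, C4, C8, C1, so the ring opens at both ends of that chain and falls into two molecules.

What becomes of the four carbons? They leave as the diene `[CH2:1]=[CH:8]/[CH:4]=[CH:9]/C1CC1`. C9-C4 rises to a double bond, C8-C1 rises to a double bond, and C4-C8 drops to a single bond. The cyclopropyl group stays on C9, now at one end of the diene, and C1 is the methylene end at the other. The C9-C4 double bond is drawn trans.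

What becomes of the sulfur and its two oxygens? They leave as sulfur dioxide, `O=[S:2]=[O:7]`. O7-S2 rises to a double bond, so both oxygens on S2 are now doubly bonded.

What connects the two ends? The calculation followed a path from the saddle point down to the sultine on one side and to the diene and sulfur dioxide on the other. At the saddle point the reacting atoms form a ring of six atoms, and the shape is exo.

A bond's progress is the share made of its change in Wiberg bond order from end to end of the path; the energies, electronic, in the gas phase, at B3LYP-D3(BJ)/def2-SVP, count from the minimum at the reactant end of the path. 16.3 kcal/mol up to the saddle point, +3.7 kcal/mol from end to end of the path. The saddle point in numbers: C9-S2 2.40 Å (bond order 0.36) and C1-O7 1.88 Å (bond order 0.47).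

The 276 steps of its class, computed alike, have a median of 55% for how far the two breaking bonds have come at the saddle point, and eight of ten lie between 53% and 57%; here it is 53% on the mean: this step lies at the lower edge of that span, within a point of its end. Halved at the median of their reaction energies, +7.3 kcal/mol, these steps show a median of 54% at the saddle points of the less uphill half and of 56% in the other half: in this class the bonds have come less far at the saddle points of the less uphill steps; this step is of the less uphill half. Its class beside two others computed alike, in the order of their median reaction energies; each gives that median and the median of how far the bonds have come at the saddle points: 30 steps of the kind a gas-phase four-centre addition of a single alcohol molecule across the two carbons of a ketene: -38.7 kcal/mol, 46%; 79 steps of the kind a gas-phase addition of the O-H bond of a single water or alcohol molecule across a carbonyl oxide: -31.0 kcal/mol, 27%; this step's own class, 276 steps: +7.3 kcal/mol, 55%. Eight of ten or more of the steps of this step's class keep within 2 points of its median; allow for as much on a next step of the class; less far the less uphill that next step is.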